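Student: Which bonds change when the small ring of `C[N:5]1[CH2:9][NH:4][C:7]1(C)[N:2]=[C:8]=O` is opened in a chain of two computed steps, and how high do the saddle points stand?

Tutor: In step 1 N4-C8 forms and N4-C7 breaks. To see what that leaves behind, read the starting molecule `C[N:5]1[CH2:9][NH:4][C:7]1(C)[N:2]=[C:8]=O` atom by atom. Its ring has four members: N5, C9, N4 and C7. N5 carries a methyl group, C9 is a methylene, and N4 carries a hydrogen. C7 carries two things outside the ring: a methyl group and an isocyanate group, which is attached by N2 and continues to C8 and the oxygen. N4 and C8 are not bonded in this drawing; C7 and N2 stand between them.

The product is `C[N:5]1[CH2:9][NH:4][C:8](=O)[N:2]=[C:7]1C`, or without labels `CC1=NC(=O)NCN1C`. In it N4-C8 is a new bond and N4-C7 is lost. Count round its ring: N5, C9, N4, C8, N2, C7, six members where the starting molecule had four. The two isocyanate atoms N2 and C8 have become ring members. The drawing shows two other changes. C8-N2 drops to a single bond, and C8 keeps its oxygen as a carbonyl group on the ring. C7-N2 rises to a double bond, which fills the place at C7 that N4 has given up.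

At the saddle point the reacting atoms N4, C8, N2 and C7 form a ring of four atoms. What does N4 look like there, held between its two carbons? The optimised structure has lengths of 1.63 Å for N4-C8 and 1.77 Å for N4-C7 at the saddle point of step 1. For the amount of bonding a second measure is needed: by bond order is meant the Wiberg bond order in the IAO basis, by charge the IAO charge, at B3LYP-D3(BJ)/def2-SVP on the data set's geometries. On that measure the calculation finds a bond order of 0.69 for N4-C8 at the saddle point of step 1 and a bond order of 0.61 for N4-C7. And the two bonds on the other side of the four-atom ring? They come out with a bond order of 1.43 for C8-N2 and a bond order of 1.13 for C7-N2.

Which of several like atoms carries a label into the next step is our convention, no finding; otherwise an atom keeps its label throughout.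

In step 2 N4-C8 and C9-N5 break. Look at where these two bonds lie in the six-membered ring. On one side of them stand N4 and C9; on the other side stand C8, N2, C7 and N5. Cutting both divides the ring into two molecules. The two-atom part is `[NH:4]=[CH2:9]`, plainly `C=N`. In it C9-N4 rises to a double bond, while C9 keeps its two hydrogens and N4 its one. The four-atom part, with its two methyl groups and the oxygen, is `C/[N:5]=[C:7](/C)[N:2]=[C:8]=O`, plainly `C/N=C(/C)N=C=O`. In it N5-C7 rises to a double bond, C7-N2 drops to a single bond, and C8-N2 rises to a double bond. C8 is the middle carbon of an isocyanate group in this product, and there is no ring left in either molecule.

At the saddle point the reacting atoms form a ring of six atoms. How far have the two breaking bonds stretched there? The computed geometry has lengths of 1.60 Å for N4-C8 and 2.27 Å for C9-N5 at the saddle point of step 2. The bonding between these pairs comes out as a bond order of 0.72 for N4-C8 and a bond order of 0.32 for C9-N5. For the two-atom part there is a bond order of 1.53 for C9-N4. Round the four-atom part stand a bond order of 1.43 for N5-C7, a bond order of 1.40 for C7-N2 and a bond order of 1.35 for C8-N2.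

From the first structure to the last, by the labels: N4-C7 and C9-N5 were there at the start and are not at the end; N4-C8 forms and breaks again on the way.

Two questions stay open at this point. Does each saddle point truly belong to the two sides drawn for it? Does a molecule ever use both steps, one behind the other? Keep them in mind while reading the notes below, which come before any number.

A barrier counts from the side before its step, each molecule optimised on its own; all energies are electronic energies, without zero-point or thermal corrections, at B3LYP-D3/TZVP in the gas phase. The RGD1 data set reports no path followed from any of these saddle points at a DFT level: it tied each to its reaction by a trained classifier; the energies, at B3LYP-D3/TZVP, are the set's; the bond orders and charges, at B3LYP-D3(BJ)/def2-SVP on its geometries, are ours. Each step is an entry of its own in the data set; we have joined them: one entry's product is the next entry's reactant, and its energies in the two entries agree within 0.05 kcal/mol. Whether a molecule would take this road, the numbers do not say. In kcal/mol, with the starting molecule at zero: step 1 climbs 36.5 to 36.5 and ends at -28.3; step 2 climbs 53.4 to 25.1 and ends at 0.7.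

You asked how high the saddle points stand, and it helps to see how one such height is built: the product of step 1 lies 28.3 kcal/mol below the starting molecule; step 2's barrier is 53.4 kcal/mol; so its saddle point lies 25.1 kcal/mol above the starting molecule. As for the top of the whole chain, the highest point of this chain is the saddle point of step 1, 36.5 kcal/mol above the starting molecule. Looking from each point to the saddle points that come behind it: the largest rise from a point of this chain to a later saddle point is 53.4 kcal/mol, from the product of step 1 to the saddle point of step 2. For the two open molecules set against the four-membered ring: this chain ends about level with the starting molecule: the two differ by 0.7 kcal/mol. That leaves the weighing of the two steps: step 2 has the largest barrier, 53.4 kcal/mol, which is also the largest rise to any later saddle point: judged by electronic energy, it is the slowest step of this chain. The slowest step of this chain is not its highest point: step 2 has the largest barrier, and the highest point is the saddle point of step 1.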